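`C(#N)c1c(C[n:9]2c(c3c(n[c:2]2[N:5]2[CH2:7][C@@H:6]([CH2:3][CH2:8][CH2:4]2)[NH2:1])[nH]c(Br)c3)=O)cccc1`

Study notes on this one. A pyrrole ring bearing bromine is fused to a pyrimidinone ring along a shared carbon-carbon edge. N9, the ring nitrogen between the carbonyl carbon and C2, carries a benzyl group with a nitrile ortho on its benzene ring, and C2 holds a piperidine ring through the bond C2-N5.

`C(#N)c1c(C[n:9]2c(c3c(n[c:2]2[N:5]2[CH2:7][C@@H:6]([CH2:3][CH2:8][CH2:4]2)[NH2:1])[nH]c(Br)c3)=O)cccc1`

The moving part is the piperidine ring itself, C4-C8-C3-C6-C7-N5, with the amino nitrogen N1 on C6. The motion is a piperidine ring leaving its chair. In the chair, N1 on C6 is equatorial. Energies and structures were computed with a neural network potential named OrbMol v2.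

The forecaster began with N1 equatorial on C6, leaving that substituent almost free of strain, and took the usual saturated-ring values as a baseline. Conjugation with the electron-poor fused pyrimidinone partly flattened N5, the forecaster reasoned, softening torsions there and removing some eclipsing cost at the crest. That flattening also crowded the ring's bonds at N5 against the neighbouring ring nitrogen and against N9 with its bulky benzyl group, and the heteroaryl plane was expected to twist for relief. Passing the crest might demand further twisting and give back a little of the saving, though the benzyl group could swing away easily. In the twist-boat, N1 was pictured in an isoclinal-like position without severe clashes, perhaps near enough to the heteroaryl ring nitrogen or the nitrile's aromatic face for a weak gas-phase attraction. The forecast settled on a barrier a little below the carbocyclic value and an end point somewhat under the usual twist-boat penalty.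

Now the calculation. The ring starts as a chair and ends as a boat-like form. The total pucker of the ring goes from 0.54 Å in the chair to 0.59 Å in the transition state and to 0.77 Å in the boat-like form. In the chair the total of the bond angles around N5 is about 350°, at the saddle point 355°, in the boat-like form about 345°. The tilt about C2-N5, counted from flat, is about 30° at the saddle. The potential was fitted to ωB97M-V in def2-TZVPD. On to the energies. Barriers start from the starting form, as gas-phase electronic energy. The ring crosses a 9.5 kcal/mol barrier. The path was followed from one initial conformer. The second minimum sits 4.7 kcal/mol above the first. The boat-like form needs 4.8 kcal/mol for the reverse step. The inverted chair lies beyond this step and was not computed. For the barrier the guess, 9.5 kcal/mol, equals what was computed. For the end minus the start the guess was 4.5 kcal/mol, 0.2 kcal/mol too low.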